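Reading the groups off the structures in `C/[C:8](CC#N)=[S+:6]\[O-:4].CC(=O)[C:7]#[CH:3]>>CC(=O)[C:7]1=[CH:3][O:4][S:6][C@@:8]1(C)CC#N`: C8 is the carbon of the carbon-sulfur double bond and carries a methyl group and a cyanomethyl group, with the cyano group one methylene away from C8. S6 is bonded to C8 and to O4, and as drawn S6 has a formal plus charge and O4 a formal minus charge. O4 is terminal, bonded to S6 alone. On the other molecule, C7 and C3 are the two alkyne carbons. C7 carries the acetyl group, so a carbonyl carbon is directly attached to the triple bond, and C3 is the terminal carbon with the one hydrogen.

What has to happen? Each end of the three-atom unit C8, S6, O4 has to find an alkyne carbon. The product says which end goes where: C8 bonds to C7, the carbon with the acetyl group, and O4 bonds to C3, the carbon with the hydrogen. C7 and C3 stay joined, now by a double bond, and C8 and S6 by a single bond. S6 and O4 stay linked, so the product has a five-membered ring running C7, C3, O4, S6, C8. The product is drawn neutral, with no formal charge on S6 or O4. C8 ends up with four different groups, namely methyl, cyanomethyl, S6 and C7, so it is a stereocentre, drawn with one configuration. C7 keeps the acetyl group, now on a ring double bond, and C3 keeps its hydrogen and now carries O4. At the transition state the reacting atoms form a ring of five atoms. How high is that saddle point?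

Energies are electronic, at B3LYP-D3(BJ)/def2-SVP; the barrier is counted from the complex of the two partners; each number in a solvent rests on single points at the gas-phase geometries and is set against the gas phase; 0.5 kcal/mol or less counts as about the same. The calculation finds a barrier of 16.4 kcal/mol in the gas phase. In acetonitrile the conductor-like model raises the barrier by 0.3 kcal/mol and SMD leaves it unchanged to the tenth of a kcal/mol: both count as about the same as in the gas phase. In toluene the conductor-like model raises the barrier by 0.2 kcal/mol and SMD raises it by 0.1 kcal/mol: both count as about the same as in the gas phase. In the conductor-like model the barrier comes out about the same in acetonitrile and in toluene: 0.1 kcal/mol apart. By charge is meant the IAO charge. The labelled atoms are C8, S6 and O4 in the sulfur compound and C7 and C3 in the alkyne; C8-C7 and O4-C3 are the new bonds, C8-S6 drops to a single bond, and C7-C3 goes from triple to double as drawn. The labelled atoms bear 0.48 e less charge, whatever its sign, at the transition state than at the reactant end of the path. Of every 100 steps computed alike whose labelled atoms bear over 0.10 e less charge, signs aside, at the transition state, acetonitrile in the conductor-like model lowers the barrier in 31, leaves it about the same in 36 and raises it in 33: this step is one of the 36 with about the same barrier; in SMD acetonitrile leaves this step's barrier about the same. A basis as small as def2-SVP describes oxidised sulfur poorly. For steps of this kind the more reliable ωB97M-V/def2-TZVP puts the gas-phase barrier about 7 kcal/mol higher than B3LYP-D3(BJ)/def2-SVP does, which would make it about 23 kcal/mol for this step.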